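Question: for the loss of dinitrogen from the bicyclic compound `COC[C@@H]1C[C@:4]2(C)[N:1]=[N:8][C@H:2]1[N:7]=[N:5]2`, how high is the barrier, how long are the two breaking bonds at the transition state, and where along the path does that transition state lie?

The forecaster thought that the step would be a cycloreversion in which the bridge of N5 and N7 would leave as dinitrogen, while the bridge of N1 and N8 would take up the electrons. The drawing shows the frame. C4 and C2 are the bridgeheads, linked by the azo unit of N1 and N8, by the azo unit of N5 and N7, and by a two-carbon bridge that bears the methoxymethyl group. In the reaction, C4-N5 and N7-C2 break. C4-N1 and C2-N8 rise to double bonds, and N8-N1 drops to a single bond. The products are `COC[C@H]1C=NN=C(C)C1` and `N#N`.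

The forecaster reasoned that N5 and N7 shared a double bond from the outset, so that turning it into a triple bond should cost little reorganisation. It reasoned that forming a stable triple-bonded diatomic would make the step strongly downhill. The forecaster argued that the remaining ring should gain conjugation. It reasoned that the fragmentation should be an easy one and expected a barrier to match. The forecaster reasoned that the release of energy would pull the transition state toward the reactant side, so that the transition state should be early. It expected both breaking bonds to be stretched only moderately beyond normal single-bond lengths.

C4 is a quaternary carbon with a methyl group. The forecaster reasoned that this should make C4-N5 the weaker bond, with its cleavage better stabilised by the alkyl group. The forecaster expected C4-N5 to be stretched a little more than N7-C2 at the transition state.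

The calculation now takes these questions in turn. The energies come first, and what follows is electronic energy at ωB97M-V/def2-TZVP on geometries from B3LYP-D3(BJ)/def2-SVP in the gas phase wherever nothing else is named, with each barrier counted from the minimum at the reactant end of the path. For the step as a whole, the calculation gives a reaction energy of -37.6 kcal/mol in electronic energy between the minima at the two ends of the path at ωB97M-V/def2-TZVP//B3LYP-D3(BJ)/def2-SVP in the gas phase. The continuum models of solvent come next. Going from the gas phase to the SMD (solvation model based on density) continuum model of acetonitrile at B3LYP-D3(BJ)/def2-SVP, in electronic energy, moves the barrier, counted from the reactant at its lowest located minimum, by 0.2 kcal/mol, which counts as about the same. Likewise, going from the gas phase to the SMD (solvation model based on density) continuum model of toluene at B3LYP-D3(BJ)/def2-SVP, in electronic energy, moves the barrier, counted from the reactant at its lowest located minimum, by 0.3 kcal/mol, which counts as about the same.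

Now the barrier itself. With the saddle point and the minima on both sides kept as optimised at B3LYP-D3(BJ)/def2-SVP, the barrier in electronic energy above the minimum at the reactant end of the path in the gas phase comes to 9.5 kcal/mol at B3LYP-D3(BJ)/def2-SVP, 9.1 kcal/mol at B3LYP/6-31G(d), 13.9 kcal/mol at ωB97X-D/def2-SVP, 12.8 kcal/mol at ωB97X-D/def2-TZVP and 12.4 kcal/mol at ωB97M-V/def2-TZVP. The blind forecast of 22.0 kcal/mol for the barrier in electronic energy above the minimum at the reactant end of the path at ωB97M-V/def2-TZVP//B3LYP-D3(BJ)/def2-SVP in the gas phase came out 9.6 kcal/mol too high.

The geometry of the saddle point is the next question. The path runs in one stage. The optimised path starts with a C4-N5 distance of 1.49 Å at the reactant end of the path and arrives at a C4-N5 distance of 1.83 Å at the transition state. The forecast of 2.05 Å for C4-N5 came out 0.22 Å too long. The other breaking bond runs from an N7-C2 distance of 1.48 Å at the reactant end of the path to an N7-C2 distance of 1.79 Å at the transition state. The forecast of 1.95 Å for N7-C2 came out 0.16 Å too long.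

The electrons come next. By bond order is meant the Wiberg bond order in the IAO basis, by charge the IAO charge, at B3LYP-D3(BJ)/def2-SVP. The computed structure has C4-N5 with a bond order of 0.54 at the transition state and N7-C2 with a bond order of 0.58. The departing nitrogen pair has N5-N7 with a bond order of 2.34. The carbon-nitrogen bonds of the ring have C4-N1 with a bond order of 1.26 and C2-N8 with a bond order of 1.27, and the nitrogen pair in the ring has N8-N1 with a bond order of 1.54. The departing pair starts with N5 with a charge of -0.12 e at the reactant end of the path and N7 with a charge of -0.11 e. On reaching the saddle point, the pair has N5 with a charge of -0.06 e at the transition state and N7 with a charge of -0.05 e.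

What remains is how far the two breaking bonds have come. C4-N5 has made 44% of its change in bond order, and N7-C2 has made 40% of its change in bond order. The two breaking bonds have made 42% of their change in bond order on average. At the transition state, C4-N5 and N7-C2 are about equally far along. The blind forecast that the transition state would be early does not hold: the saddle point is central.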